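Consider the fragmentation `C[CH:4]([CH3:1])[CH2:6][CH:5](NN)[OH:3]>>NN[CH:5]=[O:3].C[CH:4]=[CH2:6].[CH4:1]`, in which one molecule gives three. How high is the barrier, and which of the two bonds C1-H3 and C5-C6 is further along at the transition state? The convention for the answer is this: barriers are counted from the reactant as the data set optimised it on its own; unless something else is named they are given in electronic energy, in the gas phase, at B3LYP-D3/TZVP. The RGD1 data set reports no path followed from this saddle point at a DFT level; it assigned the saddle point to this reaction with a trained classifier; the energies, at B3LYP-D3/TZVP, are the set's own, and the bond orders and charges are ours, at B3LYP-D3(BJ)/def2-SVP on the set's geometries.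

The solution begins with the drawn structures. In the reactant `C[CH:4]([CH3:1])[CH2:6][CH:5]([OH:3])NN`, C5 carries the hydroxyl group O3-H3, the hydrazine group and the methylene carbon C6. C6 is bonded to C4, and C4 carries the methyl carbon C1 and a second methyl group. The products are `NN[CH:5]=[O:3]`, `[CH2:6]=[CH:4]C` and `[CH4:1]`. Setting the two sides against each other gives the bookkeeping. C1-H3 forms. O3-H3 breaks, C5-C6 breaks and C4-C1 breaks. C5-O3 rises to a double bond, and C4-C6 rises to a double bond. The six atoms C1, H3, O3, C5, C6 and C4 close a cycle, so the reacting atoms form a ring of six atoms at the transition state.

What remains open cannot be read off the drawings. How far does each of the four forming and breaking bonds stand at the saddle point, and where do the distances lie? A definition is needed here: by bond order is meant the Wiberg bond order in the IAO basis, by charge the IAO charge, at B3LYP-D3(BJ)/def2-SVP on the data set's geometries. For the geometry, the calculation places C1-H3 at 1.26 Å and O3-H3 at 1.37 Å and C5-C6 at 1.73 Å and C4-C1 at 2.34 Å at the transition state. On the hydrogen between oxygen and carbon: C1-H3 has made 58% of its change in bond order, and O3-H3 has made 64% of its change in bond order. On the two carbon-carbon bonds: C4-C1 has made 68% of its change in bond order, and C5-C6 has made 28% of its change in bond order. The question put in the problem receives a direct reply: C1-H3 is further along than C5-C6 at the transition state. The two carbon-carbon bonds can also be set side by side, and the bond order of C5-C6 at the transition state, 0.70, is larger than that of C4-C1, 0.33. For the bonds that acquire double-bond character, the calculation gives C5-O3 with a bond order of 1.26 at the transition state and C4-C6 with a bond order of 1.26.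

Where does the saddle point stand as a whole? Here on average the four forming and breaking bonds stand at 55% of their change in bond order, and the transition state is central.

How high is the climb for a step that exchanges six bonds in one ring? The calculation gives a barrier in electronic energy at B3LYP-D3/TZVP in the gas phase (above the reactant as the data set optimised it on its own) that comes to 86.6 kcal/mol. What do the two sides differ by? The calculation yields a 12.8 kcal/mol reaction energy in electronic energy at B3LYP-D3/TZVP in the gas phase (between the molecules of the two sides, each as the data set optimised it on its own). For the back reaction it gives a reverse barrier of 73.8 kcal/mol in electronic energy at B3LYP-D3/TZVP in the gas phase (above the separate products, each as the data set optimised it on its own).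

Answer: a barrier of 86.6 kcal/mol in electronic energy at B3LYP-D3/TZVP in the gas phase (above the reactant as the data set optimised it on its own); C1-H3 further along than C5-C6 at the transition state.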